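`C[N:7]=[N+:4]=[N-:1].N#Cc1cccc([C:2]#[CH:8])c1>>C[n:7]1[n:4][n:1][c:2](-c2cccc(C#N)c2)[cH:8]1`

`C[N:7]=[N+:4]=[N-:1].c1coc([C:2]#[CH:8])n1>>C[n:7]1[n:4][n:1][c:2](-c2ncco2)[cH:8]1`

Each of the two reactions drawn here, read from left to right, is a 1,3-dipolar cycloaddition of an azide to an alkyne.

One change between the two structures: the group on C2. In the 3-cyanophenyl member that group is a benzene ring with a cyano group meta to the alkyne. In the oxazol-2-yl member it is a five-membered ring holding one oxygen and one nitrogen, attached through the ring carbon that lies between those two atoms. Everything else is shared. The azide is methyl azide in both: N7 carries the methyl group, N4 is the central nitrogen, N1 the terminal one. Each alkyne is terminal, with C8 bearing the hydrogen and C2 bearing the varied group. Two bonds form in each reaction, N7-C8 and N1-C2. No bond is drawn as breaking: N7-N4, N4-N1 and C8-C2 all stay, and end up as ring bonds. Note for later: the varied group sits directly on a reacting atom, C2, one end of the new N1-C2 bond. Each product is a triazole, a five-membered ring of N7, N4, N1, C2 and C8, with the methyl group on N7, the hydrogen on C8 and the varied group on C2. C8 lies between N7 and C2 in the ring.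

Gaps of 1.0 kcal/mol or less are left uncalled; no structure is optimised anew for the other kind of energy: geometries and harmonic frequencies are those of B3LYP-D3(BJ)/def2-SVP; the two barriers have the same kind of zero: the separated molecules; the barriers are given at B3LYP-D3(BJ)/def2-SVP, in the gas phase, all of them; 298.15 K and 1 atm, ideal gas, are the conditions of the free energies; the free energy, unlike the electronic energy, counts that two separate molecules give up free motion to reach one saddle point.

In electronic energy the calculation gives 14.1 kcal/mol for the 3-cyanophenyl member and 13.6 kcal/mol for the oxazol-2-yl member: the two lie 0.5 kcal/mol apart, too close to call.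

The barriers in free energy are 26.6 kcal/mol for the 3-cyanophenyl member and 25.3 kcal/mol for the oxazol-2-yl member, a gap of 1.3 kcal/mol with the oxazol-2-yl member as the lower.

Between electronic energy and free energy the two barriers move by +12.5 kcal/mol (the 3-cyanophenyl member) and +11.7 kcal/mol (the oxazol-2-yl member); with its sign, as the oxazol-2-yl member's barrier less the 3-cyanophenyl member's, the gap reads -0.5 kcal/mol and then -1.3 kcal/mol: a move of 0.8 kcal/mol.

For the 510 pairs counted in this class, which 385 reactions make up, the sizes of the moves have these medians: 12.4 kcal/mol for a barrier, 0.5 kcal/mol for a gap; for eight of ten gaps the move is 1.0 kcal/mol or less; the order that is called in electronic energy, in 267 pairs, stands in free energy in 201, is turned round in 3 and is too close to call in 63; this pair is one of those counted.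

Turning to a further pair of the class, take the gap in electronic energy as the estimate of the gap in free energy, usually to within 1.0 kcal/mol; the barriers themselves move at least twice as far: 12.4 kcal/mol in the median against 0.5 kcal/mol; these numbers leave aside how near the harmonic treatment comes to the truth.

This pair's own move of the gap, 0.8 kcal/mol, lies within the 1.0 kcal/mol that covers eight cases of ten; in electronic energy the two are too close to call; in free energy the oxazol-2-yl member has the lower barrier.

How often such an estimate holds was counted on some computed cases of the class; for further cases it may hold less often.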